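As drawn, the aldehyde `N#Cc1cccc([CH:5]=[O:8])c1` carries a cyano group on its benzene ring and offers C5 and O8 of its carbonyl group as reacting atoms. The hydrogen member pairs it with the diene `[CH2:6]=[CH:3][CH:1]=[CH2:2]`, whose termini C6 and C2 bear hydrogen, and the reaction is drawn as `[CH2:6]=[CH:3][CH:1]=[CH2:2].N#Cc1cccc([CH:5]=[O:8])c1>>N#Cc1cccc([C@@H:5]2[CH2:6][CH:3]=[CH:1][CH2:2][O:8]2)c1`. The bonds C6-C5 and C2-O8 form, C5-O8 drops to a single bond, C6-C3 and C1-C2 drop to single bonds, and C3-C1 rises to a double bond, so a ring of six atoms closes. The one change sits on C2. The methoxy member uses the diene `[CH2:6]=[CH:3]/[CH:1]=[CH:2]/OC`, in which a methoxy group replaces a hydrogen on C2, an atom that gains a bond, the terminus that meets O8. In the product `CO[C@H]1C=CC[C@H](c2cccc(C#N)c2)O1` this carbon stands between two oxygen atoms.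

The forecaster judged the unsubstituted diene to be a modest donor. The forecaster reasoned that an oxygen donor at C2 would raise the electron density at the remote terminus C6. It expected C6 to become strongly nucleophilic toward the carbonyl carbon C5. It expected C2 to tolerate a partial positive charge. The forecaster thought that the transition state would already feel part of the stabilization of the product. The forecaster concluded that the methoxy member would have the lower barrier, and it guessed a size for the gap.

The level is ωB97M-V/def2-TZVP//B3LYP-D3(BJ)/def2-SVP in the gas phase, the energies are given in electronic energy and a barrier is counted from the separated molecules, unless something else is named. The blind forecast that the methoxy member would have the lower barrier holds: the barrier in electronic energy above the separated molecules at ωB97M-V/def2-TZVP//B3LYP-D3(BJ)/def2-SVP in the gas phase for the methoxy member, 19.1 kcal/mol, is lower than that for the hydrogen member, 25.9 kcal/mol. On the size of the gap, the blind forecast of 5.0 kcal/mol for the gap by which the methoxy member would lie below the other, both barriers taken in electronic energy above the separated molecules at ωB97M-V/def2-TZVP//B3LYP-D3(BJ)/def2-SVP in the gas phase, came out 1.8 kcal/mol too small, which counts as a hit. In the calculation, the barrier in electronic energy above the separated molecules at ωB97M-V/def2-TZVP//B3LYP-D3(BJ)/def2-SVP in the gas phase of the methoxy member lies 6.8 kcal/mol below that of the hydrogen member. For comparison, the barrier in electronic energy above the separated molecules at B3LYP-D3(BJ)/def2-SVP in the gas phase for the hydrogen member, 20.7 kcal/mol, is higher than that for the methoxy member, 15.0 kcal/mol.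

In both members the reacting atoms form a ring of six atoms at the exo transition state. Bond orders are Wiberg bond orders in the IAO basis, at B3LYP-D3(BJ)/def2-SVP. The methoxy group stands on C2, and the question goes to C2-O8. The calculation finds that C2-O8 at the transition state of the methoxy member, 2.07 Å, is longer than that bond at the transition state of the hydrogen member, 1.96 Å. At the other new bond, C6-C5 at the transition state of the hydrogen member, 2.12 Å, is longer than that bond at the transition state of the methoxy member, 2.01 Å. The two new bonds can then be weighed within each member. At the transition state of the hydrogen member, C6-C5 and C2-O8 are about equally far along. At the transition state of the methoxy member, C2-O8 is less advanced than C6-C5. On how evenly the two bonds change, the synchronicity at the transition state of the methoxy member, 0.75, is smaller than that at the transition state of the hydrogen member, 0.97. Taking the two forming bonds as a pair, the mean share of their change in bond order that the two forming bonds have made at the transition state of the hydrogen member, 43%, and that at the transition state of the methoxy member, 41%, are about the same. Along the path, the transition state is central in both members. At the end of the step, the reaction energy in electronic energy between the separate, relaxed molecules of the two sides at ωB97M-V/def2-TZVP//B3LYP-D3(BJ)/def2-SVP in the gas phase for the hydrogen member, -25.6 kcal/mol, is higher than that for the methoxy member, -29.6 kcal/mol.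

Does the C2-O8 distance at the transition state go along with the barrier in this pair?

In this pair the lower barrier in electronic energy above the separated molecules at ωB97M-V/def2-TZVP//B3LYP-D3(BJ)/def2-SVP in the gas phase goes with the longer C2-O8 distance at the transition state.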